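Question: for the fragmentation `C/[CH:9]=[C:7](/O)[CH:6](N)[CH2:8][NH2:5]>>C[CH2:9]/[C:7](O)=[CH:6]/N.[NH:5]=[CH2:8]`, how high is the barrier at each of the three levels applied to the same set of optimised structures, and how does each single-point level shift it?

At the saddle point the reacting atoms H5, N5, C8, C6, C7 and C9 form a ring of six atoms, and every bond that changes lies in it. The reactant `C/[CH:9]=[C:7](/O)[CH:6](N)[CH2:8][NH2:5]` carries H5 on the amine nitrogen N5. N5 is bonded to the methylene carbon C8, C8 to C6, C6 to the hydroxyl-bearing carbon C7, and C7 is doubly bonded to C9. In the step, C9-H5 forms while N5-H5 breaks and C6-C8 breaks. C8-N5 rises to a double bond, C6-C7 rises to a double bond, and C7-C9 drops to a single bond. The molecule thereby splits into `C[CH2:9]/[C:7](O)=[CH:6]/N` and `[NH:5]=[CH2:8]`.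

The saddle point and the minima on both sides were optimised at B3LYP-D3(BJ)/def2-SVP in the gas phase; the two other levels are single points on those structures. What do these levels give for the barrier? What do they give for the reaction energy? By how much does each single-point level shift the barrier?

On the convention, what follows is electronic energy at B3LYP-D3(BJ)/def2-SVP in the gas phase wherever nothing else is named, with each barrier counted from the minimum at the reactant end of the path.

For the barrier, with the saddle point and the minima on both sides kept as optimised at B3LYP-D3(BJ)/def2-SVP, the barrier in electronic energy above the minimum at the reactant end of the path in the gas phase comes to 43.2 kcal/mol at B3LYP-D3(BJ)/def2-SVP, 49.9 kcal/mol at M06-2X/def2-TZVP and 51.4 kcal/mol at ωB97M-V/def2-TZVP.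

Now the energy between reactant and the pair of products. The geometry's own level yields a reaction energy in electronic energy between the minima at the two ends of the path at B3LYP-D3(BJ)/def2-SVP in the gas phase that comes to 14.3 kcal/mol. The second level in the series has a reaction energy in electronic energy between the minima at the two ends of the path at M06-2X/def2-TZVP//B3LYP-D3(BJ)/def2-SVP in the gas phase that comes to 17.1 kcal/mol. From the third level comes a reaction energy in electronic energy between the minima at the two ends of the path at ωB97M-V/def2-TZVP//B3LYP-D3(BJ)/def2-SVP in the gas phase that comes to 16.9 kcal/mol.

The shifts against the geometry's own level come in the same order. For the second level, going from B3LYP-D3(BJ)/def2-SVP to M06-2X/def2-TZVP//B3LYP-D3(BJ)/def2-SVP, in electronic energy in the gas phase, raises the barrier, counted from the minimum at the reactant end of the path, by 6.7 kcal/mol. For the third level, going from B3LYP-D3(BJ)/def2-SVP to ωB97M-V/def2-TZVP//B3LYP-D3(BJ)/def2-SVP, in electronic energy in the gas phase, raises the barrier, counted from the minimum at the reactant end of the path, by 8.2 kcal/mol.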